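Begin at the reactant end of the path, with `[BH3-][O+]=C[C@H](C)c1ccoc1`. The whole step is drawn as `C[C@H](c1ccoc1)[CH:9]=[O+:4][BH3-:7]>>C[C@H](c1ccoc1)[CH2:9][O:4][BH2:7]`. The labels stand on three atoms only: O4, B7 and C9; H7 is the name used here for the hydrogen that moves from B7. Boron B7 has four neighbours on the left: O4, H7 and two other hydrogens. O4 is double-bonded to C9 and bears a formal plus charge, while B7 bears a formal minus charge. C9 has three neighbours on the left: O4, one hydrogen of its own and a stereocentre that bears a methyl group and a five-membered ring with one oxygen atom. That stereocentre is drawn alike on both sides and carries no label.

The step drawn here, read from left to right, is a hydride shift from boron to carbon in the Lewis adduct of a borane and a carbonyl compound.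

The two drawings show what has to change. H7-C9 forms and B7-H7 breaks. H7 is bound to B7 alone on the left and to C9 alone on the right. B7 and C9 are both bound to O4, so H7 moves between two neighbours of the same oxygen atom. C9-O4 drops to a single bond, which leaves C9 with four neighbours on the right and B7 with three. Both formal charges are gone on that side.

Energies and bond orders now come in. Throughout, energies are given in electronic energy at B3LYP-D3(BJ)/def2-SVP in the gas phase, unless something else is named, and a barrier is counted from the minimum at the reactant end of the path. In the same way, bond orders are Wiberg bond orders in the IAO basis. The atoms to watch are H7 and its two partners, B7 and C9. At 1% of the stretch of the path in which the bonds change the electronic energy at B3LYP-D3(BJ)/def2-SVP in the gas phase is 15.7 kcal/mol above the minimum at the reactant end of the path, with H7-C9 at 2.17 Å (bond order 0.04), B7-H7 at 1.23 Å (0.91).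

Where does the transition state lie? The transition state lies at 8% of the stretch of the path in which the bonds change.

How high is that transition state? The calculation gives a barrier of 15.7 kcal/mol in electronic energy above the minimum at the reactant end of the path at B3LYP-D3(BJ)/def2-SVP in the gas phase. Beside it stands a barrier of 13.9 kcal/mol in electronic energy above the minimum at the reactant end of the path at ωB97M-V/def2-TZVP//B3LYP-D3(BJ)/def2-SVP in the gas phase.

What share of the change in bond order stands at the transition state? The two forming and breaking bonds have made 8% of their change in bond order at the transition state, on average: by that measure (under 40% early, over 60% late) it is early; where it lies on the way, in per cent of the stretch, is another measure. The path runs in one stage.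

What do H7-C9 and B7-H7 show on the other side of the transition state? At 47% of the stretch of the path in which the bonds change the electronic energy at B3LYP-D3(BJ)/def2-SVP in the gas phase is 2.9 kcal/mol above the minimum at the reactant end of the path, with H7-C9 at 1.40 Å (bond order 0.48), B7-H7 at 1.40 Å (0.41).

At 47% of that stretch the path is not yet at its end: the energy there lies 41.4 kcal/mol above the minimum at the product end of the path. The step as a whole has a reaction energy of -38.5 kcal/mol in electronic energy between the minima at the two ends of the path at B3LYP-D3(BJ)/def2-SVP in the gas phase.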